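`C1C[C:3](=[O+:9][O-:4])C1.Fc1cc(F)cc(C[SH:6])c1`

The bonds to make and break, C3-S6, O4-H6 and S6-H6, are all in this scheme: `C1C[C:3](=[O+:9][O-:4])C1.Fc1cc(F)cc(C[SH:6])c1>>Fc1cc(F)cc(C[S:6][C:3]2([O:9][OH:4])CCC2)c1`.

As drawn, from left to right, this step is an addition of the S-H bond of a single thiol molecule across a carbonyl oxide, computed in the gas phase.

On the left stands the carbonyl oxide, built on a four-membered carbon ring. C3 is a ring member, bonded to two ring methylene carbons and double-bonded to O9. O9 carries a formal plus charge and has a single bond to O4, the end of the chain, which carries a formal minus charge. The other molecule on the left is the thiol. S6 holds H6 and a methylene carbon, and that methylene sits on a benzene ring with two fluorines, each meta to it.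

On the right there is one molecule. C3-S6 is the new bond that joins the two partners, and S6 now links C3 to the benzylic methylene. S6-H6 is lost, and H6 passes from S6 to O4. O4-H6 is a new bond at the far end of the oxygen-oxygen chain, which hangs from C3 through O9. C3-O9 drops to a single bond. The formal charges on O9 and O4 are gone on the product side. C3 now carries four single bonds: one to S6, one to O9 and one to each of its two ring neighbours.

Reaction energies are differences between the separate, relaxed molecules of the two sides; the geometries come from B3LYP-D3(BJ)/def2-SVP and stay the same at both levels; the comparison is of electronic energies in the gas phase.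

At B3LYP/def2-SVP this step's reaction energy is -40.9 kcal/mol; at B3LYP-D3(BJ)/def2-SVP it is -50.2 kcal/mol, a shift of -9.3 kcal/mol.

For this class (92 counted steps), the same change of level shifts the reaction energy by -8.5 kcal/mol in the median, by -9.9 kcal/mol to -7.4 kcal/mol in eight of ten; this step is among those counted and lies inside that span.

For a further step of this class, the class's rule gives that step's reaction energy at B3LYP-D3(BJ)/def2-SVP as the one at B3LYP/def2-SVP less 8.5 kcal/mol, give or take 1.4 kcal/mol (how far that span reaches from its median); what the margin covers is the shift's spread among the counted steps, not the error of either level.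

On this step: -40.9 kcal/mol less 8.5 kcal/mol gives -49.4 kcal/mol; at B3LYP-D3(BJ)/def2-SVP the calculation gives -50.2 kcal/mol; the difference, 0.8 kcal/mol, is inside the margin; if the 8.5 kcal/mol is left out, the gap comes to 9.3 kcal/mol.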